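In `O[C:6](O)=[O:8].C=[CH:7][C:3](C)(C)[CH3:5]>>C[C:3](C)=[CH2:5].C=[CH:7][C:6](O)(O)[OH:8]`, what does it take to make C7-C6 and H5-O8 and to break C3-C7 and C5-H5, and how high is the barrier of that step?

Sorted by what happens to the bonds, this step stands with steps that start from two molecules, from a public data set, recomputed at one level, in which likewise a carbon-carbon bond forms, a hydrogen-oxygen bond forms, a carbon-carbon bond breaks, a carbon-hydrogen bond breaks, a carbon-carbon single bond becomes a double bond and a carbon-oxygen double bond becomes a single bond. The class takes in which changing bonds share an atom and leaves out all else in a structure; in size the members go up to 10 non-hydrogen atoms.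

Let us take those four bonds in turn, starting from the two molecules as drawn. One molecule is carbonic acid, neutral as drawn: its central carbon C6 bears two hydroxyl groups and a double bond to O8. The other is a neutral alkene, a vinyl group on a quaternary carbon. Its inner vinyl carbon C7 carries one hydrogen and a double bond to an unlabelled terminal methylene carbon, and a single bond joins it to C3. C3 bears three methyl groups, two of them unlabelled; the third is C5, whose three hydrogens include H5.

Now the changes. The carbon-carbon bond C3-C7 breaks, and C7-C6 forms as a new bond between the alkene and the acid. At the other end of the alkene, C5-H5 breaks, and H5-O8 forms on the doubly bonded oxygen of the acid. C3-C5 rises to a double bond, and C6-O8 drops to a single bond. At the saddle point, the reacting atoms C3, C5, H5, O8, C6 and C7 form a ring of six atoms.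

The products are isobutene, in which C3 bears two methyl groups in addition to its new double bond, and a second molecule in which C6 bears the vinyl group and three hydroxyl groups, O8 with the former H5 among them.

Measured from the separated molecules, the two barriers share one level, B3LYP-D3(BJ)/def2-SVP, which also gave geometries and harmonic frequencies; each gas counts as ideal, 1 atm, 298.15 K; in this class two molecules meet at the saddle point. A Gibbs free energy of activation adds to the electronic barrier the changes in zero-point energy, thermal enthalpy and, times minus the temperature, entropy. For this step the calculation gives 81.8 kcal/mol in electronic energy and 91.1 kcal/mol in free energy: its correction is +9.3 kcal/mol. By itself the entropy term is +12.4 kcal/mol: two molecules that moved freely are one unit at the saddle point, and that motion is now vibration. In the 48 steps counted for this class the median correction is +10.3 kcal/mol, four in five from +8.5 kcal/mol to +12.5 kcal/mol; this step's correction lies inside that range. A margin of 2.2 kcal/mol around the electronic barrier plus 10.3 kcal/mol took in at least four in five of these steps: keep it for a further step. This step's own sum, 92.1 kcal/mol, misses the computed 91.1 kcal/mol by 1.0 kcal/mol: inside the margin. For steps of this kind the more reliable ωB97M-V/def2-TZVP puts the electronic barrier about 9 kcal/mol higher than B3LYP-D3(BJ)/def2-SVP does, which would make it about 91 kcal/mol for this step.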